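A: How high is the barrier for this aryl turn?

B: Start with the drawing: `C1CN(C(C)(C)C)CCC1Oc1cc2n(-c3c(Cl)cccc3Cl)c(c[cH:9][c:2]2[c:3](-[c:4]2[cH:7]ccc[c:8]2[Cl:1])[cH:10]1)=O`.

A: Which bond carries the motion?

B: C4-C3, which joins a chlorophenyl ring to the carbocyclic half of the quinolinone. The motion is a biaryl-type turn through the plane.

A: Where do the numbers come from?

B: The source of the energies and geometries is a neural network potential, OrbMol v2.

A: What flanks the bond?

B: Next to the axis, C2 belongs to a fused ring, C10 bears a hydrogen, C8 bears a chlorine and C7 bears a hydrogen. H9 sits on the lactam-ring carbon bonded to C2. In the flat form C8 lines up with C10, and C7 with C2. Further out, an ether oxygen on the ring carbon beside C10 leads to a piperidine with a tert-butyl group on its nitrogen, and the lactam nitrogen carries a dichlorophenyl ring.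

A: Give me the forecast first.

B: The forecaster, given only the drawing and the motion, took the rings at rest to sit almost at right angles, as an ortho chlorine on one side and a peri hydrogen on the other left nothing able to pull them toward the plane. Weak residual conjugation and the uneven sides seemed likely to hold the angle a little off square. The flat form drawn here looked like the easier of the passages, for the chlorine avoided the peri hydrogen H9 and met H10 instead. Both contacts still struck the forecaster as costly: H7 against H9 was the main charge, as on a phenyl-substituted naphthalene, and the chlorine against H10 added to it. The ether oxygen beside C10 seemed to buttress H10, leaving it less free to bend away. Relief was expected from in-plane splaying of the bond angles at C3 and C4 and from some ring puckering, with the piperidine and the dichlorophenyl ring as spectators. The forecaster settled on a moderate barrier, one that let the rotamers interconvert freely.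

A: Now the calculation. What do the ring planes do?

B: The angle between the two ring planes moves from about 75° through 12° in the transition state to about 75°. On the twist at the start the forecaster offered 80°, which is about 5° too wide.

A: And the contacts at the top?

B: At the transition state, where C8 meets C10, Cl1···H10 is down to 2.27 Å. Where C7 passes C2, H7···H9 closes to 1.68 Å at the saddle point. At the saddle point the torsion C8-C4-C3-C2 comes to 165°.

A: What about the bond and its angle?

B: C4-C3 moves from 1.49 Å in the first minimum to 1.51 Å at the saddle and to 1.49 Å in the second minimum. In the first minimum the angle C8-C4-C3 is 122°, at the transition state 126°, in the second minimum 122°.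

A: Now the height.

B: The measure is gas-phase electronic energy, from the first minimum. The turn passes over a saddle point 23.9 kcal/mol above the start. The path began from one initial conformer. For the barrier the forecast stood at 15.0 kcal/mol, 8.9 kcal/mol too low. The end minus the start comes to 0.7 kcal/mol, and the two count as level.

A: What stands behind those energies?

B: The potential stands in for ωB97M-V/def2-TZVPD.

A: And the other passage?

B: Only this passage was computed, not the one that brings C8 past C2.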